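Look first at what is drawn. The first reaction reads `FC(F)(F)/[CH:7]=[CH:9]/[CH:3]=[CH2:1].O=C[CH:4]=[CH2:2]>>O=C[C@@H:4]1[C@H:7](C(F)(F)F)[CH:9]=[CH:3][CH2:1][CH2:2]1`. Here the diene `[CH2:1]=[CH:3]/[CH:9]=[CH:7]/C(F)(F)F` carries a trifluoromethyl group on C7, one end of its four-carbon unit, and the other end, C1, is a bare methylene. The partner `[CH2:2]=[CH:4]C=O` is an alkene with an aldehyde group on C4, and its other alkene carbon, C2, is a methylene end as well. The second reaction keeps that partner and swaps the diene for `[CH2:1]=[CH:3]/[CH:9]=[CH:7]/c1cccs1`, where a 2-thienyl group stands on C7. Nothing else differs. Two bonds form, C1-C2 and C7-C4, and C3-C9 rises to a double bond, while C1-C3, C7-C9 and C2-C4 drop to single bonds. The group that varies sits right on C7, an atom that gains a bond. Both members run through an endo transition state whose reacting atoms form a ring of six atoms, with the aldehyde's carbonyl group s-cis to the C2-C4 double bond.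

From the structures alone, the forecaster reasoned that the barrier should depend on how well the diene gives electron density to the aldehyde partner. It reasoned that the 2-thienyl ring would push density into the diene and would spread out the charge building at C7. The trifluoromethyl group was expected to pull density out of the diene and to give C7 no such help. The forecaster concluded that the 2-thienyl member would have the lower barrier. The forecaster also guessed a size for the gap between the two barriers.

Energies are given in electronic energy at ωB97M-V/def2-TZVP//B3LYP-D3(BJ)/def2-SVP in the gas phase, unless something else is named, and a barrier is counted from the separated molecules. The blind forecast that the 2-thienyl member would have the lower barrier holds: the barrier in electronic energy above the separated molecules at ωB97M-V/def2-TZVP//B3LYP-D3(BJ)/def2-SVP in the gas phase for the trifluoromethyl member, 16.3 kcal/mol, is higher than that for the 2-thienyl member, 14.9 kcal/mol. As for the size of that gap, the blind forecast of 5.0 kcal/mol for the gap by which the 2-thienyl member would lie below the other, both barriers taken in electronic energy above the separated molecules at ωB97M-V/def2-TZVP//B3LYP-D3(BJ)/def2-SVP in the gas phase, came out 3.6 kcal/mol too large. From one member to the other, the barrier in electronic energy above the separated molecules at ωB97M-V/def2-TZVP//B3LYP-D3(BJ)/def2-SVP in the gas phase of the 2-thienyl member lies 1.4 kcal/mol below that of the trifluoromethyl member.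

Now the transition states, one bond at a time. The group stands on C7. The bond to ask about next is C7-C4. Bond orders are Wiberg bond orders in the IAO basis, at B3LYP-D3(BJ)/def2-SVP. For this bond, C7-C4 at the transition state of the 2-thienyl member, 2.69 Å, is longer than that bond at the transition state of the trifluoromethyl member, 2.52 Å. Counted in bond order, the share of its change in bond order that C7-C4 has made at the transition state of the 2-thienyl member, 16%, is smaller than that at the transition state of the trifluoromethyl member, 22%.

C1 lies three bonds from C7 along the diene, and the bond it makes with C2 carries no group at either end. Here C1-C2 at the transition state of the 2-thienyl member, 2.03 Å, is shorter than that bond at the transition state of the trifluoromethyl member, 2.07 Å. In bond order, the share of its change in bond order that C1-C2 has made at the transition state of the trifluoromethyl member, 44%, and that at the transition state of the 2-thienyl member, 47%, are about the same.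

Within each member the two new bonds can be set against each other. At the transition state of the trifluoromethyl member, C1-C2 is further along than C7-C4, and C1-C2 is further along than C7-C4 at the transition state of the 2-thienyl member. The transition state is early in both members.

Then the far side of the step. The trifluoromethyl member ends in `O=C[C@H:4]1[CH2:2][CH2:1][CH:3]=[CH:9][C@H:7]1C(F)(F)F` and the 2-thienyl member in `O=C[C@@H:4]1[CH2:2][CH2:1][CH:3]=[CH:9][C@@H:7]1c1cccs1`, each a six-membered ring with C3-C9 as its double bond. Setting the two ends side by side, the reaction energy in electronic energy between the separate, relaxed molecules of the two sides at ωB97M-V/def2-TZVP//B3LYP-D3(BJ)/def2-SVP in the gas phase for the trifluoromethyl member, -44.2 kcal/mol, is lower than that for the 2-thienyl member, -40.7 kcal/mol. For a second look at the barriers, the barrier in electronic energy above the separated molecules at B3LYP-D3(BJ)/def2-SVP in the gas phase for the trifluoromethyl member, 8.5 kcal/mol, is higher than that for the 2-thienyl member, 7.2 kcal/mol.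

Does the C7-C4 distance at the transition state go along with the barrier in this pair?

In this pair the lower barrier in electronic energy above the separated molecules at ωB97M-V/def2-TZVP//B3LYP-D3(BJ)/def2-SVP in the gas phase goes with the longer C7-C4 distance at the transition state.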